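How close can someone get to this transition state from the drawn structures alone?

The forecaster could see the drawn structures and the bonds that change, and it could see no number of the calculation. Here is the step as drawn: `CC[C@@H]1CC2(C[C@H]([N:2]1CCC[CH2:3][Br:8])CC)N(C(NC2=O)=O)Cc1ccccc1>>C([C@H]1[N+:2]2([C@H](CC)CC3(C(NC(N3Cc3ccccc3)=O)=O)C1)CCC[CH2:3]2)C.[Br-:8]`. The drawing shows a displacement of bromide by an amine of the same chain, which closes a ring. The reactant carries a six-membered ring with a nitrogen in it, and a chain of four carbons on that nitrogen ends in a bromine. N2-C3 forms and C3-Br8 breaks. The product has a new five-membered ring and a positively charged nitrogen, with bromide as a separate ion.

The forecaster reasoned that two neutral centres would give a cation and an anion, and it expected heavy charge separation at the transition state. It reasoned that this should make the step harder and the transition state late. The forecaster expected a well stretched carbon-bromine bond and a fairly advanced nitrogen-carbon bond. It thought that a tertiary amine and a good leaving group should lower the barrier, and it judged that closing a five-membered ring should cost little. The two ethyl groups beside N2 should press on the incoming methylene, and the forecaster expected that to add to the barrier and to lengthen the forming bond slightly.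

Now the calculation. OrbMol v2 (a neural network potential) supplied both geometries and energies. Values are gas-phase electronic energy, counted from the minimum at the start of the path, if nothing else is said. For the step as a whole, the calculation yields a reaction energy of 0.1 kcal/mol between the minima at either end, where the products remain together as an ion pair. This step meets a barrier that comes to 25.0 kcal/mol. The blind guess of 24.0 kcal/mol for the barrier ended up 1.0 kcal/mol too low. The path was followed from one starting conformer.

Next come the two changing bonds. GFN2-xTB supplied the bond orders, of Wiberg's kind. Two numbers describe them: a bond order of 0.32 for N2-C3 at the saddle and a bond order of 0.56 for C3-Br8. By these bond orders, the transition state lies earlier than the forecaster expected.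

Take the carbon-bromine bond. The optimised structures have C3-Br8 measuring 1.96 Å at the reactant end of the path and C3-Br8 at 2.49 Å at the saddle point. The forecast of 2.56 Å for C3-Br8 lay 0.07 Å too long.

For the new bond, the computed geometries give N2-C3 measuring 1.52 Å at the path's product end and N2-C3 at 2.06 Å at the saddle point. The forecast of 2.04 Å for N2-C3 proved 0.02 Å too short. The potential approximates ωB97M-V in def2-TZVPD. The uphill reaction energy belongs to the gas phase. A polar solvent stabilises the ammonium and bromide ions, and there such a ring closure runs downhill.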